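`CCC/[CH:1]=[CH:3]\[O:2][CH2:4][CH:5]=[CH2:8]`

The one group other than hydrogen on the six reacting atoms is a propyl chain, and it stands on C1 in the reaction as drawn: `CCC/[CH:1]=[CH:3]\[O:2][CH2:4][CH:5]=[CH2:8]>>CCC[C@@H:1]([CH2:8][CH:5]=[CH2:4])[CH:3]=[O:2]`. The step drawn here, read from left to right, is a Claisen-type [3,3]-sigmatropic rearrangement of an allyl vinyl or allyl aryl ether, sulfide or amine. The reactant is an open chain in which O2 links two unsaturated arms. On one side of O2, C3 bears one hydrogen and is double-bonded to C1, which bears one hydrogen and the propyl chain; the double bond is drawn with the propyl chain and O2 on the same side. On the other side of O2 stands the methylene carbon C4, which is joined to C5, and C5 is double-bonded to the terminal methylene carbon C8. Neither the reactant nor the product contains a ring as drawn. C1 and C8 are the two carbon ends of the reacting chain, and C1-C8 forms as the one new sigma bond. In the same step O2-C4 breaks. Four further bonds change their order: C3-O2 rises to a double bond, C4-C5 rises to a double bond, C1-C3 drops to a single bond and C5-C8 drops to a single bond. Every hydrogen stays on its carbon. At the saddle point the six reacting atoms form a ring with the shape of a boat. What is new in the product `[CH2:4]=[CH:5][CH2:8][C@@H:1]([CH:3]=[O:2])CCC` is a formyl group at C3 and a stereocentre at C1, which bears the propyl chain, C3, C8 and one hydrogen; C8 is now a methylene carbon between C1 and C5, and the terminal methylene carbon is C4. On geometries from B3LYP-D3(BJ)/def2-SVP throughout: electronic energies in the gas phase, with barriers from the reactant at its lowest located minimum. -2.9 kcal/mol: by so much this step's barrier moves from B3LYP/def2-SVP, 33.4 kcal/mol, to B3LYP-D3(BJ)/def2-SVP, 30.5 kcal/mol. That move has a median of -3.3 kcal/mol in its class (2,091 steps computed alike) and runs from -5.2 kcal/mol to -1.6 kcal/mol in eight of ten: this step lies inside that span. Add the class's median to a barrier at B3LYP/def2-SVP: in eight of ten or more of these steps the sum lay within 1.9 kcal/mol of the barrier at B3LYP-D3(BJ)/def2-SVP; on a next step of the class allow for as much. This step's own sum, 30.1 kcal/mol, misses its barrier at B3LYP-D3(BJ)/def2-SVP by 0.4 kcal/mol: within the allowance.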